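Question: Trace the step `CCOC(=O)[C:3]#[N+:6][N-:9]C.N#CC[N:1]=[CH2:2]>>CCOC(=O)[C:3]1=[N:6][N:9](C)[CH2:2][N:1]1CC#N` along its path from the reactant end onward, and state where its transition state lies, how high its barrier stands and how far its forming bonds have come there.

Answer: At the reactant end stand two partners. In the left-hand one, C3 carries the ester group and is triple-bonded to N6, which bears a formal positive charge. N6 is singly bonded to N9, which bears a formal negative charge and a methyl group. In the right-hand partner, N1 and C2 share a double bond. C2 is a methylene end, and N1 carries a methylene group that bears the cyano group.

The step drawn here, read from left to right, is a 1,3-dipolar cycloaddition of a nitrile imine to an imine.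

Two bonds must form, C3-N1 and N9-C2. In the drawing, N1-C2 drops to a single bond and C3-N6 goes from a triple to a double bond. The structure on the right carries no formal charge, and it holds a five-membered ring. The atoms of that ring run C3, N6, N9, C2, N1 and back to C3. C2 now stands as a methylene group between N1 and N9, and C3 still carries the ester group.

Two conventions apply to all that comes now. What follows is electronic energy at B3LYP-D3(BJ)/def2-SVP in the gas phase, with each barrier counted from the complex of the two partners, wherever nothing else is named. For the bonds, the bond orders are of Wiberg's kind, in the IAO basis and the charges are IAO charges. The path runs in one stage.

The distances to watch are C3-N1 and N9-C2. Once 1% of the stretch of the path in which the bonds change lies behind, the electronic energy at B3LYP-D3(BJ)/def2-SVP in the gas phase has come to 3.8 kcal/mol above the complex of the two partners; C3-N1 measures 2.65 Å (bond order 0.05), N9-C2 measures 2.66 Å (0.06).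

Where does the transition state lie? The transition state is reached at 27% of the stretch of the path in which the bonds change.

How high is the barrier at that saddle point? The climb comes out as a barrier of 6.7 kcal/mol at B3LYP-D3(BJ)/def2-SVP in the gas phase, in electronic energy, above the complex of the two partners. The same saddle point also carries a barrier of 10.5 kcal/mol at ωB97M-V/def2-TZVP//B3LYP-D3(BJ)/def2-SVP in the gas phase, in electronic energy, above the complex of the two partners.

Taken over both forming bonds, how early or late is this transition state? Early or late is judged here by the bond orders: on average the two forming bonds have come 19% of their way at the transition state (early under 40%, late over 60%), which makes it early; the place on the way, in per cent of the stretch, is a second measure.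

The same two distances, C3-N1 and N9-C2, are the ones to look at again. Once 74% of the stretch of the path in which the bonds change lies behind, the electronic energy at B3LYP-D3(BJ)/def2-SVP in the gas phase has come to 26.2 kcal/mol below the complex of the two partners; C3-N1 measures 1.47 Å (bond order 0.96), N9-C2 measures 1.91 Å (0.65). The point at 74% of that stretch is not the path's end: its energy stands 28.4 kcal/mol above the minimum at the product end of the path. The full path carries a -54.6 kcal/mol reaction energy at B3LYP-D3(BJ)/def2-SVP in the gas phase, in electronic energy, between the minima at the two ends of the path.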